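Student: If someone sees only the drawn structures of this rearrangement, how close can they come to its barrier and to the geometry of its transition state?

Let us begin with what the forecaster could see. It had the reactant `Fc1cccc(/[CH:2]=[CH:5]\[CH2:9][O:1][CH:6]=[CH2:7])c1` and the product `Fc1cccc([C@H:2]([CH2:7][CH:6]=[O:1])[CH:5]=[CH2:9])c1`, the list of bonds that change, the chair shape that was asked for, and the method and medium. It saw no energy, no length and no bond order. From the drawing anyone can read the skeleton of the event. O1 is bonded to the methylene carbon C9 on one side and to the vinyl carbon C6 on the other. C9 is joined to C5, and C5 is doubly bonded to C2, the carbon that carries the fluorinated aryl ring. At the other end, C6 is doubly bonded to the terminal carbon C7. In the product O1-C9 is broken and C7-C2 is a new bond. C6-O1 rises to a double bond, and C9-C5 rises to a double bond. C7-C6 drops to a single bond, and C5-C2 drops to a single bond. The reacting atoms O1, C6, C7, C2, C5 and C9 make up a ring of six atoms at the transition state, in the chair shape.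

Now the reasoning. The forecaster reasoned that the aryl group on C2 would stabilise the radical or cationic character growing there as the allyl part detaches from oxygen. It thought that the meta fluorine would counteract this slightly. It also expected the loss of conjugation between the aryl ring and the alkene to push the barrier up somewhat. On balance the forecaster concluded that the barrier should lie somewhat below that of the unsubstituted parent compound. For the geometry, the forecaster assumed that the breaking of the carbon-oxygen bond would run ahead of the making of the carbon-carbon bond. It therefore expected a stretched O1-C9 and a still long C7-C2, with the aryl group thought to favour a slightly more dissociative arrangement. The position of the transition state along the path was guessed to be central.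

Then the geometry of the optimised saddle point, starting with the bond that breaks. The path starts with O1-C9 measuring 1.42 Å at the reactant end of the path, and the saddle point has O1-C9 measuring 1.97 Å at the transition state. The forecast of 1.98 Å for O1-C9 came out 0.01 Å too long, which counts as a hit. The new bond comes next: the calculation finds C7-C2 measuring 2.41 Å, on its way to C7-C2 measuring 1.55 Å at the product end of the path. For this distance, the blind forecast of 2.25 Å for C7-C2 at the transition state came out 0.16 Å too short.

How far have the two bonds come in electronic terms? A word on definitions: the bond orders are of Wiberg's kind, in the IAO basis and the charges are IAO charges, at B3LYP-D3(BJ)/def2-SVP. By this count O1-C9 stands at 59% of its change in bond order at the transition state, while C7-C2 stands at 29% of its change in bond order. In addition, the two forming and breaking bonds have made 44% of their change in bond order on average. On the position along the path, the blind forecast that the transition state would be central holds: this is a central transition state.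

What remains is the height of the climb. The convention for energies: unless something else is named, an energy here is an electronic energy at ωB97M-V/def2-TZVP on geometries from B3LYP-D3(BJ)/def2-SVP in the gas phase, and a barrier is counted from the reactant at its lowest located minimum. The product side lies at a -15.8 kcal/mol reaction energy in electronic energy between the separate, relaxed molecules of the two sides at ωB97M-V/def2-TZVP//B3LYP-D3(BJ)/def2-SVP in the gas phase. The chair saddle point stands at a barrier of 36.0 kcal/mol in electronic energy above the reactant at its lowest located minimum at ωB97M-V/def2-TZVP//B3LYP-D3(BJ)/def2-SVP in the gas phase. As to that height, the blind forecast of 27.5 kcal/mol for the barrier in electronic energy above the reactant at its lowest located minimum at ωB97M-V/def2-TZVP//B3LYP-D3(BJ)/def2-SVP in the gas phase came out 8.5 kcal/mol too low.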